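The question is how high the barrier is and how long the two changing bonds are at the transition state of the step `O=C1N(C(=O)/C=C/c2c(=O)oc3ccccc3[c:2]2[O-:3])CCC=C1.C([CH2:8][Br:4])=C>>C1C=CC(N(C1)C(=O)/C=C/c1c(=O)oc2ccccc2[c:2]1[O:3][CH2:8]C=C)=O.[Br-:4]`. The forecaster could see the structures and the bonds that change, and it could see no number of the calculation.

As drawn, the step is an SN2 attack on an alkyl halide by an aryloxide.

In the substrate O3 bears the negative charge and is bonded to C2 of the fused ring system. C8 is the methylene carbon of the allyl bromide and bears Br4. The new bond O3-C8 forms and C8-Br4 breaks. In the product O3 carries the allyl group, and Br4 stands alone as bromide. The alkene chain and the acyl imide ring of the substrate are drawn unchanged on both sides.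

The forecaster judged O3 a poor nucleophile because its charge was spread through the ring and into the acyl imide. It reasoned that pulling charge back onto O3 would cost energy. The forecaster thought this would raise the barrier above that of a simple phenoxide. The forecaster expected the vinyl group beside C8 to pull the other way and stabilize the transition state. It reasoned that a balance of these two effects would fix the barrier. The forecaster expected the departure of bromide to be advanced at the saddle point. It reasoned that O3 would bond reluctantly, so O3-C8 should stay long there.

Behind both energies and geometries stands OrbMol v2, a neural network potential. The scale is gas-phase electronic energy, from the two partners' complex, save where noted.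

This step has a 25.3 kcal/mol barrier; the blind forecast of 19.0 kcal/mol for the barrier proved 6.3 kcal/mol too low. The path was traced from one starting conformer.

Now the structure of the saddle point. Bond orders (Wiberg) and charges stem from GFN2-xTB. The computation gives O3-C8 with a bond order of 0.42 in the transition state and C8-Br4 with a bond order of 0.32. Beside these stands C2-O3 with a bond order of 1.34. The geometry has O3-C8-Br4 at 164° at the saddle point. Between the two partners, the substrate has given up charge at the transition state, and the allyl bromide has taken up charge at the saddle point.

On the forming bond, the optimised structures give O3-C8 at 1.45 Å at the product end. Against that stands O3-C8 measuring 1.88 Å at the saddle point; the forecast of 2.02 Å for O3-C8 came out 0.14 Å too long.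

The breaking bond appears as C8-Br4 measuring 1.97 Å at the path's start. Opposite it stands C8-Br4 measuring 2.71 Å at the saddle, and the guess of 2.45 Å for C8-Br4 ended up 0.26 Å too short. The potential approximates ωB97M-V/def2-TZVPD.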